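How far does the barrier of this rearrangement depend on the kind of calculation, and what should I allow for on the next step like it?

Start with the groups on the reacting atoms in the drawn reaction, `[H]/[N:5]=[C:3](/[C:1](N)=[N:8]/N)[NH:9]C>>C[NH:9][N:8](N)[C:1](N)=[C:3]=[NH:5]`: C3 carries a methylamino group through N9 and a double bond to N5, which bears one hydrogen, and its neighbour C1 carries an amino group and a double bond to N8, which bears an amino group of its own.

What changes in this step is this: a nitrogen-nitrogen bond forms, a carbon-nitrogen bond breaks, a carbon-carbon single bond becomes a double bond and a carbon-nitrogen double bond becomes a single bond; the class of this step holds steps that start from one molecule, taken from a public data set and computed anew, that share one pattern of such changes with it.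

In the steps of one class the same bonds change and the same ones share an atom; the members have at most 9 non-hydrogen atoms.

The reactant, `[H]/[N:5]=[C:3]([NH:9]C)/[C:1](N)=[N:8]/N`, is an open chain with no ring drawn, and the single bond C1-C3 stands between its two carbon-nitrogen double bonds. In this step the methylamino group passes from C3 to N8: N9-C3 breaks and N9-N8 forms. Between the two carbons, C1-C3 rises to a double bond, and C1-N8 drops to a single bond. At the saddle point, four of the five labelled atoms, N9, N8, C1 and C3, form a ring, and N5 lies outside it. What is new in the product, `C[NH:9][N:8](N)[C:1](N)=[C:3]=[NH:5]`, is a chain of three nitrogens, with N8 in the middle bearing C1, N9 and its amino group, and a C3 bonded to two atoms alone, with a double bond to C1 on one side and a double bond to N5 on the other.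

On geometries from B3LYP-D3(BJ)/def2-SVP throughout: electronic energies in the gas phase, with barriers from the minimum at the reactant end of the path.

This step's barrier is 97.2 kcal/mol at B3LYP/def2-SVP and 96.8 kcal/mol at B3LYP-D3(BJ)/def2-SVP: it moves by -0.4 kcal/mol.

The class's own record, 67 steps computed alike: a median move of -0.4 kcal/mol, eight of ten from -1.0 kcal/mol to 0.0 kcal/mol: this step lies inside that span.

From B3LYP/def2-SVP to B3LYP-D3(BJ)/def2-SVP the class hardly moves in the median, by -0.4 kcal/mol; a next step of this class computed alike is best given the allowance: 0.6 kcal/mol around its barrier at B3LYP/def2-SVP with the median added, which held for eight of ten or more of the counted steps.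

Taken as it is, this step's barrier at B3LYP/def2-SVP misses the one at B3LYP-D3(BJ)/def2-SVP by 0.4 kcal/mol; once the median is added the distance is 0.0 kcal/mol (the sum: 96.8 kcal/mol): within the allowance.

This step is itself among the 67 steps counted.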